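Here on the board is `COC(=O)[C:9]1=[CH:4]C[CH:6]=[CH:5]1.FC(F)(F)[CH:2]=[O:8]>>COC(=O)[C:9]1=[CH:5][C@H:6]2C[C@@H:4]1[O:8][C@@H:2]2C(F)(F)F`, and the bonds to be made are C6-C2 and C4-O8. The step drawn here, read from left to right, is a hetero-Diels-Alder reaction of a diene with a heterodienophile.

What are the two molecules? The diene, `COC(=O)[C:9]1=[CH:4]C[CH:6]=[CH:5]1`, is a cyclopentadiene carrying a methyl ester. Walk round its five-membered ring and you meet C9, C4, an unlabelled methylene carbon, C6 and C5. The double bonds are C9-C4 and C6-C5, with the single bond C5-C9 between them. C9 bears the ester group and no hydrogen, while C4, C5 and C6 bear one hydrogen each. The methylene carbon links C4 and C6, the two ends of the diene.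

The heterodienophile, `[O:8]=[CH:2]C(F)(F)F`, is trifluoroacetaldehyde. C2 bears one hydrogen and the trifluoromethyl group, and O8 is the carbonyl oxygen.

Which end meets which? C4, the neighbour of C9, takes O8, and C6, the neighbour of C5, takes C2.

Does any bond break outright? None does. C2-O8 drops to a single bond. C9-C4 drops to a single bond, and C6-C5 drops to a single bond as well. C5-C9 rises to a double bond.

What is new in the product, `COC(=O)[C:9]1=[CH:5][C@H:6]2C[C@@H:4]1[O:8][C@@H:2]2C(F)(F)F`? It has a six-membered ring of C4, O8, C2, C6, C5 and C9, and the methylene carbon now forms a bridge of a single carbon between C4 and C6. C4 now bears O8, C6 now bears C2, and C2 keeps its trifluoromethyl group beside the ring oxygen. The ester group stands on C9, a ring carbon doubly bonded to C5.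

Geometries from B3LYP-D3(BJ)/def2-SVP; on them electronic energies in the gas phase, barriers from the separated molecules. The transition state computed for this step is the exo one. From B3LYP-D3(BJ)/def2-SVP to B3LYP-D3(BJ)/def2-TZVP this step's barrier goes from 8.2 kcal/mol to 12.9 kcal/mol: by +4.7 kcal/mol. The 638 steps of its class computed alike show +3.9 kcal/mol in the median for that change, eight of ten between +3.0 kcal/mol and +4.9 kcal/mol: this step lies inside that span. What to allow for on a next step of this class computed alike: 1.0 kcal/mol around the barrier at B3LYP-D3(BJ)/def2-SVP with the class's median added, as in eight of ten or more of these steps. This step's own sum, 12.1 kcal/mol, misses its barrier at B3LYP-D3(BJ)/def2-TZVP by 0.8 kcal/mol: within the allowance.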